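On the left of `O=[N+]([O-])c1cccc([C:9]#[N+:5][O-:7])c1.C[C:2]#[CH:4]>>C[c:2]1[o:7][n:5][c:9](-c2cccc([N+](=O)[O-])c2)[cH:4]1`, the reacting carbon C9 sits directly on a benzene ring, and the reacting carbon C2 carries a methyl group. The step drawn here, read from left to right, is a 1,3-dipolar cycloaddition of a nitrile oxide to an alkyne. The benzene ring also bears a nitro group, with one ring carbon between the position that holds it and the position that holds C9. The partner of the nitrile oxide is propyne, and C4 is its terminal carbon, with one hydrogen on it. In the nitrile oxide, C9 is triply bonded to N5, and N5 is bonded to O7; N5 carries a formal positive charge and O7 a formal negative charge. Two bonds form: C9-C4 joins the carbon of the nitrile oxide to the terminal alkyne carbon, and O7-C2 joins the oxygen to the methyl-bearing alkyne carbon. The product holds a five-membered isoxazole ring, running C2, O7, N5, C9, C4 and back to C2. The drawn formal charges on N5 and O7 are gone there. C9-N5 goes from a triple bond to a double bond, and C4-C2 goes from a triple bond to a double bond. All barriers rest on electronic energies from B3LYP-D3(BJ)/def2-SVP; barriers are heights above the separated molecules; every structure stays as optimised in the gas phase; a solvent model changes the energy alone. In the gas phase this step's barrier is 9.8 kcal/mol; in a conductor-like polarizable continuum model of toluene it is 11.1 kcal/mol; the shift with the change of medium is +1.3 kcal/mol. In the class as counted, 285 steps, the same change of medium shifts the barrier by +1.1 kcal/mol in the median, and by +0.6 kcal/mol to +1.6 kcal/mol in eight of ten; this step is one of the counted; it lies within that span. With a further step of the class in view, add 1.1 kcal/mol to its barrier in the gas phase to estimate the one in the conductor-like model of toluene; that estimate has a margin of 0.5 kcal/mol, the span's greatest distance from the median; such a margin leaves the continuum model's own error aside. With this step's own numbers the rule reads 9.8 kcal/mol plus 1.1 kcal/mol, or 10.9 kcal/mol, while the conductor-like model of toluene gives 11.1 kcal/mol, a distance of 0.2 kcal/mol, inside the margin; the barrier in the gas phase, left as it is, lies 1.3 kcal/mol from the value computed in the conductor-like model of toluene.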